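`CC(C)c1cc2[c:8]([C:2](=[O:1])[O-:7])[n:6][o:5][c:9]2cc1F`

State where the transition state of this step lies and in what order its bonds change as the reactant passes to the products.

Two bonds have to be broken, C2-C8 and N6-O5, and no bond between separate atoms has to be made. The step as drawn is `CC(C)c1cc2[c:8]([C:2](=[O:1])[O-:7])[n:6][o:5][c:9]2cc1F>>CC(C)c1cc([C:8]#[N:6])[c:9]([O-:5])cc1F.[C:2](=[O:1])=[O:7]`. The step drawn here, read from left to right, is a Kemp decarboxylation, in which a 1,2-benzisoxazole-3-carboxylate loses carbon dioxide as the N-O bond breaks, drawn as one step.

The reactant is built from a benzene ring fused to a five-membered ring. In that second ring, C8 is bonded to N6, N6 to O5, and O5 to C9. The carboxylate group stands on C8: C2 carries O1 and O7, and the drawing puts the negative charge on O7. An isopropyl group and a fluorine atom stand on the benzene ring, and neither carries a label.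

On the product side the five-membered ring is gone, so C8 and N6 make up the cyano group, and O5 stands on C9 with the negative charge as drawn. C8-N6 rises to a triple bond. O7-C2 rises to a double bond, and C2 leaves with O1 and O7 as carbon dioxide. The drawing fixes which bonds change, and it leaves open how high the barrier is and how the two breaking bonds are timed. For those answers we follow the path from the reactant end.

For the energies that come next, unless the sentence names something else, read every energy as electronic energy at B3LYP-D3(BJ)/ma-def2-SVP (with p functions on hydrogen) in a conductor-like polarizable continuum model of acetonitrile and every barrier as measured from the minimum at the reactant end of the path; the geometries were optimised in that medium too. For the bonds, charges are IAO charges and bond orders are Wiberg bond orders in the IAO basis.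

For the atoms C2, C8, N6 and O5, the point at 51% of the stretch of the path in which the bonds change has an electronic energy at B3LYP-D3(BJ)/ma-def2-SVP (with p functions on hydrogen) in a conductor-like polarizable continuum model of acetonitrile of 19.8 kcal/mol above the minimum at the reactant end of the path, with 1.76 Å for C2-C8 (bond order 0.57), 2.07 Å for N6-O5 (0.42).

Where does the transition state lie? The transition state is reached at 55% of the stretch of the path in which the bonds change. The step has a barrier that comes to 20.0 kcal/mol in electronic energy above the minimum at the reactant end of the path at B3LYP-D3(BJ)/ma-def2-SVP (with p functions on hydrogen) in a conductor-like polarizable continuum model of acetonitrile. Right beside that stands a barrier that comes to 27.8 kcal/mol in electronic energy above the minimum at the reactant end of the path at ωB97M-V/def2-TZVP//B3LYP-D3(BJ)/ma-def2-SVP (with p functions on hydrogen) in a conductor-like polarizable continuum model of acetonitrile.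

How far have the two breaking bonds come at that point? The two breaking bonds have made 56% of their change in bond order at the transition state, on average: by that measure (under 40% early, over 60% late) it is central; where it lies on the way, in per cent of the stretch, is another measure.

Do C2-C8 and N6-O5 change together or one after the other? Along the path C2-C8 lags behind N6-O5.

Where on the stretch does each bond reach the midpoint of its change? N6-O5 is half changed at 43% of the stretch of the path in which the bonds change, and C2-C8 is half changed at 59% of that stretch.

Then, for C2-C8 and N6-O5, the point at 97% of the stretch of the path in which the bonds change has an electronic energy at B3LYP-D3(BJ)/ma-def2-SVP (with p functions on hydrogen) in a conductor-like polarizable continuum model of acetonitrile of 4.4 kcal/mol above the minimum at the reactant end of the path, with 2.26 Å for C2-C8 (bond order 0.08), 2.50 Å for N6-O5 (0.05).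

The path goes on beyond the point at 97% of that stretch: the energy there is still 30.8 kcal/mol above the minimum at the product end of the path. The calculation gives a -26.4 kcal/mol reaction energy in electronic energy between the minima at the two ends of the path at B3LYP-D3(BJ)/ma-def2-SVP (with p functions on hydrogen) in a conductor-like polarizable continuum model of acetonitrile.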